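Note to self, start with the frontier orbitals of this step: `C[O:5][C:7]Cl.CC(C)(C)[SiH:3](C)C>>CC(C)(C)[Si:3](C)(C)[C@@H:7](Cl)[O:5]C`. Partner A is `C[O:5][C:7]Cl`, which bears O5 and C7, and partner B is `C[SiH:3](C)C(C)(C)C`, which bears Si3 and H3. Partner A has the HOMO of partner A at -6.6 eV at B3LYP-D3(BJ)/def2-SVP and the LUMO of partner A at -1.6 eV at B3LYP-D3(BJ)/def2-SVP. Partner B has the HOMO of partner B at -7.3 eV at B3LYP-D3(BJ)/def2-SVP and the LUMO of partner B at 1.1 eV at B3LYP-D3(BJ)/def2-SVP. Which filled orbital sits closer to which empty one across the pair? The gap from the HOMO of partner A to the LUMO of partner B at B3LYP-D3(BJ)/def2-SVP, 7.7 eV, is larger than the gap from the HOMO of partner B to the LUMO of partner A at B3LYP-D3(BJ)/def2-SVP, 5.6 eV.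

The step drawn here, read from left to right, is an insertion of a singlet carbene into the Si-H bond of a hydrosilane.

Now the drawing. In partner A, C7 carries only the chlorine and O5, and O5 carries a methyl group. In partner B, silicon atom Si3 carries a tert-butyl group, two methyl groups and H3. Two bonds form, C7-Si3 and C7-H3, and one breaks, Si3-H3. Both new bonds meet at C7, which ends up with four substituents. Things to settle: how stretched is the three-atom core at the saddle point, how far has each bond come, which partner gives up charge, what does the bending cost, and how high is the barrier?

For what comes next, bond orders are Wiberg bond orders in the IAO basis and charges are IAO charges, at B3LYP-D3(BJ)/def2-SVP.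

The optimised saddle point has 2.19 Å for C7-Si3 and 1.76 Å for C7-H3 and 1.57 Å for Si3-H3 at the transition state, and it has a single imaginary frequency of 261i cm-1. For the ends of the path, the calculation has an Si3-H3 distance of 1.50 Å at the reactant end of the path, then a C7-Si3 distance of 1.92 Å at the product end of the path and a C7-H3 distance of 1.10 Å.

How far has each bond come? The bond order of C7-Si3 at the transition state, 0.42, is larger than that of C7-H3, 0.31, and at the transition state, C7-H3 is less advanced than C7-Si3. Progress bond by bond: C7-Si3 has covered 51% of the way to its product bond order at the transition state, C7-H3 has covered 33% of the way to its product bond order, and Si3-H3 has covered 37% of the way to its product bond order. The carbon-oxygen bond at the reacting carbon is drawn single on both sides, and the saddle point has O5-C7 with a bond order of 1.32. Where does this point lie between the two ends? The transition state is central, and the path runs in one stage.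

Which partner gives up charge? Partner B has given up 0.11 e of charge at the transition state, and partner A has taken up 0.11 e of charge at the transition state.

Now the energies: the setting, unless another is named: electronic energy, ωB97M-V/def2-TZVP//B3LYP-D3(BJ)/def2-SVP, the gas phase, with a barrier measured from the separated molecules. What does it cost to bend each partner into shape? The electronic distortion energy of partner B at B3LYP-D3(BJ)/def2-SVP in the gas phase, 9.1 kcal/mol, is larger than that of partner A, 3.4 kcal/mol. Next comes an electronic interaction energy of -7.5 kcal/mol between the two distorted partners at the transition state at B3LYP-D3(BJ)/def2-SVP in the gas phase.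

How high is the climb, then? The calculation gives a 7.6 kcal/mol barrier above the separated molecules, in electronic energy at ωB97M-V/def2-TZVP//B3LYP-D3(BJ)/def2-SVP in the gas phase. And where does the step end? Computed, the two sides are separated by a -63.5 kcal/mol reaction energy between the separate, relaxed molecules of the two sides, in electronic energy at ωB97M-V/def2-TZVP//B3LYP-D3(BJ)/def2-SVP in the gas phase.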